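Look at which groups sit on the reacting atoms in this drawing: `O=[C:8]=[CH2:9].CC(C)(C(F)(F)F)[C:6]#[CH:1]>>CC(C)(C(F)(F)F)[C:6]1=[CH:1][CH2:9][C:8]1=O`. As drawn, from left to right, this step is a [2+2] cycloaddition of a ketene with an alkyne to a cyclobutenone. Start with the alkyne, `CC(C)(C(F)(F)F)[C:6]#[CH:1]`. What sits at each end of it? C1 is the terminal carbon and holds one hydrogen, while C6 holds a carbon that bears two methyl groups and a trifluoromethyl group. Now you turn to the ketene, `O=[C:8]=[CH2:9]`. C9 is a methylene end with two hydrogens, and C8 carries the oxygen. What stands on the right-hand side? You find one molecule, the cyclobutenone `CC(C)(C(F)(F)F)[C:6]1=[CH:1][CH2:9][C:8]1=O`, with a ring of four carbons. Which bonds are new? Two bonds form. The new bond C9-C1 joins the methylene end of the ketene to the terminal carbon of the alkyne. The new bond C8-C6 joins the carbon that carries the oxygen to the alkyne carbon with the substituted group. And which of the old bonds change? The double bond C9-C8 of the ketene drops to a single bond. The triple bond C6-C1 of the alkyne drops to a double bond in the ring. The class is one in which two molecules become one; each reaction energy is the difference between the separate, relaxed molecules of the two sides: what the product side has, less what the reactant side has; the level is B3LYP-D3(BJ)/def2-SVP in the gas phase, for geometries and harmonic frequencies too. For this step the calculation gives a reaction energy of -44.1 kcal/mol in electronic energy and of -38.9 kcal/mol with zero-point energy: its correction is +5.2 kcal/mol. The correction is a change in zero-point energy, the energy that every vibration keeps even at absolute zero: two molecules end as one, so free motion has turned into further vibrations, and the product side holds more zero-point energy. Leaving the class aside and counting all 22,029 computed steps in which two molecules become one, none larger than 28 non-hydrogen atoms, the corrections have their median at +4.5 kcal/mol; +3.4 kcal/mol to +5.6 kcal/mol holds four in five; where no class is known, add 4.5 kcal/mol to the electronic reaction energy and keep a margin of 1.1 kcal/mol. That count is mostly of cycloadditions, though, and a whole class of any kind can lie outside its margin. In this class by itself 76 steps are counted: a median correction of +4.0 kcal/mol, with four in five from +3.5 kcal/mol to +5.2 kcal/mol; this step lies at the upper end of that range. The reaction energy with zero-point energy of a further step of this class is estimated by its electronic reaction energy plus 4.0 kcal/mol, the margin being 1.2 kcal/mol (how far that range reaches from its median); the two margins come from how far the corrections scatter; the error of the level itself is in neither. On this step, by the count of molecules alone, -44.1 kcal/mol plus 4.5 kcal/mol gives -39.6 kcal/mol, 0.7 kcal/mol from the computed -38.9 kcal/mol: inside the count's margin of 1.1 kcal/mol. By the class's median, -44.1 kcal/mol plus 4.0 kcal/mol, the estimate for this step is -40.1 kcal/mol: a gap of 1.2 kcal/mol to the computed -38.9 kcal/mol, inside the class's margin of 1.2 kcal/mol; of the two the rule by the count of molecules lands nearer.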